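Which bonds have to be made and broken in `c1cc([S@@:8]([S:1][CH3:9])=[O:5])ccn1>>[CH2:9]=[S:1].c1cc([S:8][OH:5])ccn1`? H9-O5 has to form, while H9-C9 and S1-S8 have to break.

As drawn, from left to right, this step is a syn elimination of a thiosulfinate over five centres, giving a thiocarbonyl compound and a sulfenic acid.

What is the reactant? It is a pyridine ring with a sulfur chain on the carbon opposite the ring nitrogen. That ring carbon holds S8, which also bears the doubly bonded oxygen O5 and the second sulfur S1. S8 is drawn as a stereocentre. S1 bears the methyl group with carbon C9, and H9 is one of the three hydrogens of that group.

What sits at the reacting atoms besides? C9 carries two further hydrogens and has S1 as its one heavy neighbour. S1 has only C9 and S8 as neighbours, and O5 has S8 alone.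

What comes out? The products are two separate molecules. C9-S1 rises to a double bond, and this gives the thiocarbonyl compound, in which C9 bears two hydrogens and S1 is terminal. S8-O5 drops to a single bond; in the sulfenic acid, O5 bears the former H9 as a hydroxyl group on S8, and S8 is bonded to the ring carbon and O5 alone.

Both barriers count from the reactant at its lowest located minimum, at B3LYP-D3(BJ)/def2-SVP in the gas phase, with geometries and harmonic frequencies of that level; in this class one molecule passes through the saddle point. Zero-point energy is what a molecule's vibrations keep at absolute zero; a barrier takes in its change from starting point to saddle point. This step's correction, -3.4 kcal/mol, is the barrier with zero-point energy, 14.3 kcal/mol, less the electronic barrier, 17.7 kcal/mol. Four in five of 96 counted steps of the class show a correction from -3.9 kcal/mol to -3.3 kcal/mol, median -3.5 kcal/mol; this step's correction lies inside that range. With only the electronic barrier of a further step in hand: take off 3.5 kcal/mol, keep 0.4 kcal/mol as margin; at least four of five counted steps lay inside. Applied here the rule yields 14.2 kcal/mol, the calculation 14.3 kcal/mol; that leaves 0.1 kcal/mol, which is inside the margin. A basis as small as def2-SVP describes oxidised sulfur poorly. B3LYP-D3(BJ)/def2-SVP puts this step's electronic barrier too low: on the same geometries ωB97M-V/def2-TZVP gives 29.4 kcal/mol.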